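The step as drawn is `c1[nH]c(=O)c([c:5]c1N(C[CH:4]=[CH2:2])C(c1ccccc1O)=O)-c1cccc(c1)C>>c1(C(=O)N2c3c[nH]c(=O)c(-c4cc(C)ccc4)[c:5]3[CH2:2][CH:4]C2)c(O)cccc1`. C5 carries the open valence. It is a carbon of the ring with the carbonyl group, and it stands between the carbon bearing the methylphenyl group and the carbon bearing the amide nitrogen. That nitrogen carries an ortho-hydroxybenzoyl group and an allyl group, whose internal alkene carbon is C4 and whose terminal carbon is C2. C2 bears only hydrogens, and C4 bears one hydrogen and the methylene joined to the nitrogen. Read left to right, the step is a six-membered ring closure by an aryl radical onto an allyl group. Between the two drawn structures C2-C5 forms and C2-C4 turns into a single bond, and in the product the unpaired electron stands on C4.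

Several questions are open. How close do C2 and C5 come at the saddle point, and how much has C2-C4 stretched there? What is the barrier, and where does the step finish?

The allyl double bond appears as C2-C4 at 1.32 Å at the path's start. The two reacting bonds then show a C2-C5 distance of 2.35 Å at the saddle and C2-C4 at 1.34 Å at the saddle point. The closed ring has a C2-C5 separation of 1.51 Å at the product end, with C2-C4 at 1.49 Å at the product end.

Now for the energies: counting starts at the minimum on the reactant side, with gas-phase electronic energy. The neural network potential OrbMol v2 produced energies and structures. The ring closure has a 3.5 kcal/mol barrier. The step finishes with a -37.6 kcal/mol reaction energy from start to end of the path. The path began from a single initial conformer. The potential imitates ωB97M-V in def2-TZVPD.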